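Bonds to make and break in this step, read by label off `C[C:1](=[CH2:5])/[CH:6]=[CH:9]/Cl.N#C[C:3]#[CH:8]>>C[C:1]1=[CH:6][C@H:9](Cl)[C:3](C#N)=[CH:8][CH2:5]1`. The step drawn here, read from left to right, is a Diels-Alder reaction with an alkyne as the dienophile.

Two new bonds have to be made, C5-C8 and C9-C3, and nothing breaks outright. The other four changes are changes of bond order. The diene is `[CH2:5]=[C:1](C)/[CH:6]=[CH:9]/Cl`: C5 is its methylene end, C5-C1 and C6-C9 are its two double bonds, and C1-C6 is the single bond between them. C9, the other end, carries one hydrogen and the chlorine, and the C6-C9 double bond is drawn trans. C1 carries the methyl group; C6 carries one hydrogen. The dienophile is `[CH:8]#[C:3]C#N`, a terminal alkyne: C8 is the end with the hydrogen, C3 is the alkyne carbon bearing the cyano group, and C8-C3 is the triple bond. The cyano group stays as drawn on both sides.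

The labels give the pairing of the ends: the methylene end C5 bonds to the hydrogen-bearing C8, and the chlorine-bearing C9 bonds to the cyano-bearing C3. At the saddle point the reacting atoms, C5, C1, C6, C9, C3 and C8, form a ring of six atoms. Across the step C1-C6 rises to a double bond, C5-C1 drops to a single bond, C6-C9 drops to a single bond, and C8-C3 drops to a double bond.

The product `C[C:1]1=[CH:6][C@H:9](Cl)[C:3](C#N)=[CH:8][CH2:5]1` has a new six-membered carbon ring, closed by C5-C8 and C9-C3. C9 is now a stereocentre with its hydrogen and chlorine, bonded to C3, which keeps the cyano group. C5 is now a ring methylene linking C1 and C8.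

Barriers from the separated molecules, in electronic energy, in the gas phase, on geometries optimised at B3LYP-D3(BJ)/def2-SVP. At M06-2X/def2-TZVP this step's barrier is 19.7 kcal/mol, at ωB97M-V/def2-TZVP 20.5 kcal/mol: a move by +0.8 kcal/mol. Of its class 78 steps are computed alike: for them that move has a median of +0.1 kcal/mol, and eight of ten lie between -0.5 kcal/mol and +0.7 kcal/mol: this step lies over the upper end of that span. Between M06-2X/def2-TZVP and ωB97M-V/def2-TZVP the class's median move is small, +0.1 kcal/mol: on a next step of this class computed alike it is the allowance that counts: 0.6 kcal/mol around the barrier at M06-2X/def2-TZVP with the median added, as in eight of ten or more of these steps. Held against this step: the sum, 19.8 kcal/mol, lies 0.7 kcal/mol from the barrier at ωB97M-V/def2-TZVP, 20.5 kcal/mol: outside the allowance.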